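In `O=[c:6]1[o:7][c:4](-c2ccc(-c3cc(F)cc(F)c3)s2)[n:2][s:3]1>>O=[C:6]=[O:7].Fc1cc(F)cc(-c2ccc([C:4]#[N+:2][S-:3])s2)c1`, the ring carbon C4 stands between O7 and N2 and carries a thiophene ring, bonded through a thiophene carbon next to the thiophene sulfur. The other carbon next to that sulfur bears a phenyl ring with two fluorine atoms, each meta to the bond that joins the phenyl ring to the thiophene ring. The second carbon of the five-membered ring, C6, stands between O7 and S3 and bears an exocyclic carbonyl oxygen, and S3 is joined to N2.

The step drawn here, read from left to right, is a loss of carbon dioxide from a 1,3,4-oxathiazol-2-one to a nitrile sulfide.

Neither C4 nor C6 bears a hydrogen atom, and the reactant as drawn has no formal charges. Two bonds break, C4-O7 and S3-C6, and no bond forms between atoms that are unbonded in the reactant. The product side holds two separate molecules. One is carbon dioxide, in which C6 has two partners, O7 and the oxygen that was exocyclic in the reactant, with a double bond to each; C6-O7 rises to a double bond. The other is the nitrile sulfide, in which C4 has two partners, N2 and the thiophene carbon. C4-N2 is drawn there as a triple bond. N2 bears a formal positive charge. S3 is terminal, bonded to N2 alone, and bears a formal negative charge.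

Only the level of the energy changes: the geometries are those of B3LYP-D3(BJ)/def2-SVP; each reaction energy is taken between the separate, relaxed molecules of the two sides; the comparison is of electronic energies in the gas phase. This step's reaction energy is 17.3 kcal/mol at M06-2X/def2-TZVP and 22.5 kcal/mol at ωB97M-V/def2-TZVP: a shift of +5.2 kcal/mol. For this class (261 counted steps), the shift has its median at +4.7 kcal/mol; +4.4 kcal/mol to +5.0 kcal/mol holds eight of ten; this step is among those counted and lies over that span. For a further step of this class, its reaction energy at M06-2X/def2-TZVP plus 4.7 kcal/mol stands for the one at ωB97M-V/def2-TZVP, with a margin of 0.3 kcal/mol (how far the span above reaches from its median); the margin is on the shift between the two levels alone, not on how accurate either level is. This step by the rule: 17.3 kcal/mol plus 4.7 kcal/mol comes to 22.0 kcal/mol; at ωB97M-V/def2-TZVP the calculation gives 22.5 kcal/mol; the difference, 0.5 kcal/mol, is outside the margin.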